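Four bonds change in `CC(C)(C)[N@@+:8]1(N)C[CH-:5]1.C=[NH:2]>>C=[N:2][CH2:5]C[N:8](N)C(C)(C)C`: C5-H2 forms, C5-N2 forms, C5-N8 breaks and N2-H2 breaks. Let us read the structures on the board. On the left we draw a three-membered ring of N8, C5 and a methylene carbon. N8 carries a tert-butyl group, an amino group and a formal positive charge, and C5 carries a formal negative charge. The other molecule has a carbon-nitrogen double bond, and H2 is bonded to N2. In the product the ring is open: the chain runs from N2 through C5 and the methylene carbon to N8, which is neutral and carries both of its groups. C5 now bears the former H2, and the double bond at N2 is still there.

We optimise the saddle point and the minima on both sides at B3LYP-D3(BJ)/def2-SVP, and every other level is a single point on those structures. Two questions stand on the board. How high is the barrier of this step? And how far does that number differ from one level to the next?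

The level is B3LYP-D3(BJ)/def2-SVP in the gas phase and the energies are given in electronic energy, unless something else is named; a barrier is counted from the separated molecules. From the structures as optimised, the calculation gives a 13.2 kcal/mol barrier in electronic energy above the separated molecules at B3LYP-D3(BJ)/def2-SVP in the gas phase. Next comes a 26.6 kcal/mol barrier in electronic energy above the separated molecules at M06-2X/def2-TZVP//B3LYP-D3(BJ)/def2-SVP in the gas phase. Then we have a 24.2 kcal/mol barrier in electronic energy above the separated molecules at ωB97M-V/def2-TZVP//B3LYP-D3(BJ)/def2-SVP in the gas phase.

How large is the shift in each case? Going from B3LYP-D3(BJ)/def2-SVP to M06-2X/def2-TZVP//B3LYP-D3(BJ)/def2-SVP, in electronic energy in the gas phase, raises the barrier, counted from the separated molecules, by 13.4 kcal/mol. Going from B3LYP-D3(BJ)/def2-SVP to ωB97M-V/def2-TZVP//B3LYP-D3(BJ)/def2-SVP, in electronic energy in the gas phase, raises the barrier, counted from the separated molecules, by 11.0 kcal/mol.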